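Let us start with what the drawing tells us. The reactant is `[H]/[O+]=[C-:9]\[N:1](O)[C:5](=C)C`. N1 sits in the middle of things: it carries a hydroxyl group, it is bonded to C9, and it is bonded to C5. C9 is drawn with a formal negative charge and is doubly bonded to a protonated oxygen that bears the formal positive charge. C5 is the inner carbon of an isopropenyl group, with a methyl group on one side and a terminal methylene on the other.

Now the product, `C=[C:5](C)/[C:9](O)=[N:1]/O`. C5 still has its methyl and its methylene, but it now hangs on C9. C9 has become a carbon with a hydroxyl group and a double bond to N1, and N1 keeps its own hydroxyl group. So we read off two changes: C9-C5 forms and C5-N1 breaks. The isopropenyl group moves from nitrogen to the neighbouring carbon, and the three reacting atoms, N1, C5 and C9, make up a ring of three atoms at the transition state.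

What do we want to know? How high is the barrier for this shift? Where along the path does the transition state lie? Does the path have an intermediate stop, or is it one sweep? And how do the two bonds stand as we walk along?

Two conventions go on the board. For the energies, barriers are counted from the minimum at the reactant end of the path; unless something else is named they are given in electronic energy, in the gas phase, at B3LYP-D3(BJ)/def2-SVP. For the bonds, by bond order is meant the Wiberg bond order in the IAO basis.

We begin at the reactant end and look at the distance between C9 and C5 and at the bond that still holds C5 on nitrogen. 2% into the stretch of the path in which the bonds change, the electronic energy at B3LYP-D3(BJ)/def2-SVP in the gas phase stands at 17.0 kcal/mol above the minimum at the reactant end of the path; C9-C5 is 2.23 Å long (bond order 0.05), C5-N1 is 1.46 Å long (0.95).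

Next question: where is the top? In the calculation, the transition state lies at 51% of the stretch of the path in which the bonds change, and judged by how far the bond changes have come, the transition state is central. As for the form of the profile, the path has a single stage.

Then the two bonds themselves, each with its own midpoint. Along the computed path C9-C5 reaches half of its change at 52% of the stretch of the path in which the bonds change, and C5-N1 reaches half of its change at 55% of that stretch.

Now we go over to the product side and look at the same two contacts again, the new link from C5 to carbon and the old one to nitrogen. 74% into the stretch of the path in which the bonds change, the electronic energy at B3LYP-D3(BJ)/def2-SVP in the gas phase stands at 25.1 kcal/mol above the minimum at the reactant end of the path; C9-C5 is 1.60 Å long (bond order 0.86), C5-N1 is 1.95 Å long (0.20).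

That leaves the height of the summit. For the shift of the isopropenyl group the computed path has a 39.6 kcal/mol barrier in electronic energy above the minimum at the reactant end of the path at B3LYP-D3(BJ)/def2-SVP in the gas phase. A single-point energy on the same geometries gives a 39.2 kcal/mol barrier in electronic energy above the minimum at the reactant end of the path at ωB97M-V/def2-TZVP//B3LYP-D3(BJ)/def2-SVP in the gas phase.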